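Which bonds change in the step `O=C1CC[N+:8](=[CH2:7])[N-:5]1.CC[C:6]#[CH:2]>>CC[C:6]1=[CH:2][N:5]2C(=O)CC[N:8]2[CH2:7]1`, and where does its barrier stand among the steps of its class?

In the five-membered ring of `[CH2:7]=[N+:8]1CCC(=O)[N-:5]1`, the formally positive nitrogen N8 carries the methylene carbon C7 by a double bond, and the formally negative nitrogen N5, bonded to N8, also bears the ring's carbonyl carbon. In `[CH:2]#[C:6]CC`, the alkyne carbon C6 bears an ethyl group and the terminal alkyne carbon C2 bears one hydrogen. The step drawn here, read from left to right, is a 1,3-dipolar cycloaddition of an azomethine imine to an alkyne.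

Two bonds form: C7-C6 joins the methylene carbon to the ethyl-bearing alkyne carbon, and N5-C2 joins the negative nitrogen to the terminal alkyne carbon. C7-N8 drops to a single bond, and the triple bond C6-C2 becomes a double bond. The product `CC[C:6]1=[CH:2][N:5]2C(=O)CC[N:8]2[CH2:7]1` has a new five-membered ring of N5, C2, C6, C7 and N8, fused to the old ring through both nitrogens, and both nitrogens are neutral.

The geometries come from B3LYP-D3(BJ)/def2-SVP; the barriers, electronic energies in the gas phase, count from the separated molecules. This step's barrier reads 14.4 kcal/mol at B3LYP/def2-SVP and 7.3 kcal/mol at B3LYP-D3(BJ)/def2-SVP, a move by -7.1 kcal/mol. The median move among 392 steps of its class computed alike is -8.6 kcal/mol; the middle eight tenths reach from -10.1 kcal/mol to -7.3 kcal/mol: this step lies over the upper end of that span. Take the barrier at B3LYP/def2-SVP of a next step computed alike and add the median of its class; the barrier at B3LYP-D3(BJ)/def2-SVP should lie within 1.5 kcal/mol of that: the sum lay that near in eight of ten or more of the steps counted. Two distances for this step: 7.1 kcal/mol between its barriers at B3LYP/def2-SVP and at B3LYP-D3(BJ)/def2-SVP as they stand, 1.5 kcal/mol once the median is added (5.8 kcal/mol): the latter is within the allowance; the allowance is the longer of the span's two sides from the median, so a step beyond the end nearer the median can still lie within the allowance. The 392 steps counted include this step.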